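Question: for the step `O=[C:1]=[CH2:4].BrC=[C:6]=[O:8]>>O=[C:1]1[CH2:4]/[C:6](=C/Br)[O:8]1`, how high is the barrier, and how far does that number differ from one level of theory to the next?

Two bonds have to be made, C4-C6 and C1-O8. C4 is the methylene end of `O=[C:1]=[CH2:4]` and C1 is its central carbon, while C6 is the central carbon of `BrC=[C:6]=[O:8]` and O8 is its oxygen. In the same step C4-C1 drops to a single bond and C6-O8 drops to a single bond. The drawn product `O=[C:1]1[CH2:4]/[C:6](=C/Br)[O:8]1` has a four-membered ring of C1, C4, C6 and O8. C1 keeps its oxygen outside the ring, and C6 carries a double bond to the carbon that bears the bromine. The step drawn here, read from left to right, is a [2+2] cycloaddition of two ketenes to a 4-alkylidene beta-lactone (the diketene type).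

The saddle point and the minima on both sides were optimised at B3LYP-D3(BJ)/def2-SVP in gas phase, and each other level named below is a single point on those geometries. Two questions are open. How high does the saddle point stand, and what is the energy of the whole step? Barriers are counted from the separated molecules; unless something else is named they are given in electronic energy, in the gas phase, at B3LYP-D3(BJ)/def2-SVP. The calculation gives a 15.3 kcal/mol barrier in electronic energy above the separated molecules at B3LYP-D3(BJ)/def2-SVP in the gas phase. For the whole step it has a reaction energy of -31.0 kcal/mol in electronic energy between the separate, relaxed molecules of the two sides at B3LYP-D3(BJ)/def2-SVP in the gas phase.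

What do the numbers come to when the dispersion term is left out and the basis set stays? On those geometries the saddle point carries a 19.3 kcal/mol barrier in electronic energy above the separated molecules at B3LYP/def2-SVP//B3LYP-D3(BJ)/def2-SVP in the gas phase. The energy for the whole step is a reaction energy of -27.8 kcal/mol in electronic energy between the separate, relaxed molecules of the two sides at B3LYP/def2-SVP//B3LYP-D3(BJ)/def2-SVP in the gas phase. At B3LYP-D3(BJ)/def2-SVP, in electronic energy, the D3(BJ) dispersion term lowers the barrier, counted from the separated molecules, by 4.0 kcal/mol.

What happens when the dispersion term is back and the basis set is exchanged? On the same geometries the calculation yields a 16.3 kcal/mol barrier in electronic energy above the separated molecules at B3LYP-D3(BJ)/def2-TZVP//B3LYP-D3(BJ)/def2-SVP in the gas phase. Beside it stands a reaction energy of -25.2 kcal/mol in electronic energy between the separate, relaxed molecules of the two sides at B3LYP-D3(BJ)/def2-TZVP//B3LYP-D3(BJ)/def2-SVP in the gas phase. Set against B3LYP-D3(BJ)/def2-SVP, B3LYP-D3(BJ)/def2-TZVP//B3LYP-D3(BJ)/def2-SVP moves the barrier, counted from the separated molecules, by 1.0 kcal/mol, which counts as about the same, both in electronic energy in the gas phase.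

Two further functionals come next, each on that second basis set. The first of them brings a 16.9 kcal/mol barrier in electronic energy above the separated molecules at M06-2X/def2-TZVP//B3LYP-D3(BJ)/def2-SVP in the gas phase. For the whole step it returns a reaction energy of -30.2 kcal/mol in electronic energy between the separate, relaxed molecules of the two sides at M06-2X/def2-TZVP//B3LYP-D3(BJ)/def2-SVP in the gas phase. Set against B3LYP-D3(BJ)/def2-SVP, M06-2X/def2-TZVP//B3LYP-D3(BJ)/def2-SVP raises the barrier, counted from the separated molecules, by 1.6 kcal/mol, both in electronic energy in the gas phase.

The second of them arrives at an 11.6 kcal/mol barrier in electronic energy above the separated molecules at PBE0-D3(BJ)/def2-TZVP//B3LYP-D3(BJ)/def2-SVP in the gas phase. The whole step then stands at a reaction energy of -34.8 kcal/mol in electronic energy between the separate, relaxed molecules of the two sides at PBE0-D3(BJ)/def2-TZVP//B3LYP-D3(BJ)/def2-SVP in the gas phase. Set against B3LYP-D3(BJ)/def2-SVP, PBE0-D3(BJ)/def2-TZVP//B3LYP-D3(BJ)/def2-SVP lowers the barrier, counted from the separated molecules, by 3.6 kcal/mol, both in electronic energy in the gas phase.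

One level remains, and it returns to the first basis set with a different functional. The saddle point there has a 16.7 kcal/mol barrier in electronic energy above the separated molecules at ωB97X-D/def2-SVP//B3LYP-D3(BJ)/def2-SVP in the gas phase. The whole step comes with a reaction energy of -35.7 kcal/mol in electronic energy between the separate, relaxed molecules of the two sides at ωB97X-D/def2-SVP//B3LYP-D3(BJ)/def2-SVP in the gas phase. Set against B3LYP-D3(BJ)/def2-SVP, ωB97X-D/def2-SVP//B3LYP-D3(BJ)/def2-SVP raises the barrier, counted from the separated molecules, by 1.4 kcal/mol, both in electronic energy in the gas phase.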